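`FC(F)(F)[C:2]1=[CH:6][C@@H:4](C2CC2)[O:1]1>>FC(F)(F)[C:2](/[CH:6]=[CH:4]/C1CC1)=[O:1]`

`CC(C)[C@H:4]1[CH:6]=[C:2](C(F)(F)F)[O:1]1>>CC(C)/[CH:4]=[CH:6]/[C:2](C(F)(F)F)=[O:1]`

One class holds both reactions shown: taken from left to right as drawn, either one is a four-electron ring opening of a 2H-oxete.

Both the cyclopropyl member and the isopropyl member have the same core on the left-hand side: a four-membered ring of O1, C2, C6 and C4, with a trifluoromethyl group on C2 and a double bond between C2 and C6. C4 carries one hydrogen and the group that varies. On the right-hand side of each reaction there is no ring left from these four atoms, only an open chain: a trifluoromethyl ketone with C2 as its carbonyl carbon, joined through C6 to C4. The bond changes are the same in both members. O1-C4 breaks. C2-C6 drops to a single bond. O1-C2 rises to a double bond, the carbonyl of the ketone, and C6-C4 rises to a double bond, the alkene of the open chain. The one group that is changed stands on C4: a cyclopropyl ring in the cyclopropyl member, an isopropyl group in the isopropyl member. On the left-hand side it is attached directly to a ring atom whose bonds change. On the right-hand side it is attached to that same atom, C4, now one end of the alkene and two bonds away from C2.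

The reaction energies compared are electronic ones, from the single level B3LYP-D3(BJ)/def2-SVP; structures are not part of the comparison: reactants and products are the gas-phase ones in both media; a difference of 1.0 kcal/mol or less is too close to call; above that, the lower reaction energy is the more negative or less positive one; one definition serves both members: right-hand side less left-hand side, taken between the reactant and the product, each at its lowest located minimum.

In the gas phase, -30.8 kcal/mol is computed as the reaction energy of the cyclopropyl member, -27.2 kcal/mol as that of the isopropyl member: the cyclopropyl member is lower in reaction energy by 3.6 kcal/mol.

Taken in a conductor-like polarizable continuum model of toluene, the reaction energy is -31.5 kcal/mol in the cyclopropyl member's case and -27.8 kcal/mol in the isopropyl member's, so that the cyclopropyl member lies 3.7 kcal/mol lower.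

Run the isopropyl member's reaction forwards and the cyclopropyl member's backwards, on paper: the energy of that exchange is the isopropyl member's reaction energy less the cyclopropyl member's.

From the gas phase to the conductor-like model of toluene, -0.7 kcal/mol is the shift of the cyclopropyl member's reaction energy and -0.6 kcal/mol that of the isopropyl member's; the difference was +3.6 kcal/mol and becomes +3.7 kcal/mol: a change of 0.1 kcal/mol.

For 368 pairs from 264 reactions of the class, a pair's difference changes by a median of 0.3 kcal/mol, against 0.5 kcal/mol for a reaction energy alone, both as sizes; in eight pairs out of ten the change is 0.6 kcal/mol or less; a lower member can be named in the gas phase in 303 pairs: in the conductor-like model of toluene the same member is lower in 295, the other in none, and the call is too close in 8; this pair was itself counted.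

For one more pair from the class, estimate the difference in the conductor-like model of toluene by the one in the gas phase; eight times out of ten the two lie within 0.6 kcal/mol; the ranking is kept in 295 of 303 ranked pairs; single reaction energies are shifted more, but less than twice as much: 0.5 kcal/mol against 0.3 kcal/mol in the median; the counts compare one setting with the other and give no verdict on the continuum model.

The rule, applied to this pair, misses by 0.1 kcal/mol, within the 0.6 kcal/mol allowed; and the cyclopropyl member keeps the lower reaction energy from the gas phase to the conductor-like model of toluene.

How often such an estimate holds was counted on some computed cases of the class; for further cases it may hold less often.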